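I start where the forecaster started, with the drawing: `C[c:8]1[c:1](O)o[c:7](=O)[nH:9]1>>[H]/[N:9]=[C:8](\C)[C:1]1(O)O[C:7]1=O`. The forecaster thought of a ring contraction, a shift of the carbonyl carbon C7 from N9 to C1.

I read the drawing myself before going on. The reactant has one five-membered ring: C8, C1, a ring oxygen, C7 and N9. C8 carries the methyl group. C1 carries the hydroxyl group. C7 carries the carbonyl oxygen, and N9 carries a hydrogen. In the product, that ring is gone. C7-C1 forms and N9-C7 breaks. A three-membered ring closes from C1, the oxygen and C7. N9 now stands outside the ring, and N9-C8 rises to a double bond. C1-C8 drops to a single bond. Those are the four changes I have to follow.

Now the forecaster's reasoning, step by step. The forecaster argued that the five-membered ring would be costly to give up. It reasoned that a three-membered ring bearing a carbonyl would be a poor exchange. The forecaster concluded that the product should lie far above the reactant. It inferred that the transition state should therefore resemble the product and be late. The forecaster judged that this cost would fix the height of the barrier. It pictured C7 bridging N9 and C1 at the transition state. It reasoned that a late transition state should fix how far C7 had moved toward C1. It expected N9-C7 to be stretched there. The forecaster concluded that one length could be named for each of these two bonds.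

That is the forecast. I turn to the calculation, one item at a time.

Energies now. Barriers are counted from the minimum at the reactant end of the path; unless something else is named they are given in electronic energy, in the gas phase, at M06-2X/def2-TZVP//B3LYP-D3(BJ)/def2-SVP. How high is the top of the path? The calculation gives an 84.1 kcal/mol barrier in electronic energy above the minimum at the reactant end of the path at M06-2X/def2-TZVP//B3LYP-D3(BJ)/def2-SVP in the gas phase. The blind forecast of 55.0 kcal/mol for the barrier in electronic energy above the minimum at the reactant end of the path at M06-2X/def2-TZVP//B3LYP-D3(BJ)/def2-SVP in the gas phase came out 29.1 kcal/mol too low. For the two ends of the path, I note a 41.1 kcal/mol reaction energy in electronic energy between the minima at the two ends of the path at M06-2X/def2-TZVP//B3LYP-D3(BJ)/def2-SVP in the gas phase. I look along the route between them. The path runs in one stage.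

The forming bond comes now. For reference, the path has C7-C1 measuring 1.46 Å at the product end of the path. The optimised structure has C7-C1 measuring 1.85 Å at the transition state. The forecast of 1.85 Å for C7-C1 came out exactly right, which counts as a hit.

The breaking bond is next. It begins with N9-C7 measuring 1.37 Å at the reactant end of the path. The computed saddle point then has N9-C7 measuring 1.96 Å at the transition state. The forecast of 1.90 Å for N9-C7 came out 0.06 Å too short, which counts as a hit.

Lengths are one measure, and I want two others. The charges are IAO charges and the bond orders are of Wiberg's kind, in the IAO basis, at B3LYP-D3(BJ)/def2-SVP. I follow C1 along the path: I find a charge of 0.33 e on C1 at the reactant end of the path, then a charge of 0.13 e on C1 at the transition state. For N9 I find a charge of -0.32 e on N9 at the reactant end of the path, then a charge of -0.41 e on N9 at the transition state.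

Bond orders come next, all four of them. The forming and breaking bonds show a C7-C1 bond order of 0.37 and an N9-C7 bond order of 0.40. The other two bonds show an N9-C8 bond order of 1.60 and a C1-C8 bond order of 1.20. How far has each of the main two come? C7-C1 has covered 40% of the way to its product bond order. N9-C7 has covered 66% of the way to its product bond order. At the transition state, C7-C1 is less advanced than N9-C7. On average the two forming and breaking bonds stand at 53% of their change in bond order at the transition state.

What is the character of this saddle point? The blind forecast that the transition state would be late does not hold: the saddle point is central.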